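`C[Si](C)(C)O/[CH:7]=[CH:6]/[CH2:5][O:2][CH:3]=[CH2:4]`

A trimethylsilyloxy group sits on C7, at one end of the C6-C7 double bond. The neighbouring carbon C5 carries O2, and O2 bears the vinyl unit C3 and C4. The step as drawn is `C[Si](C)(C)O/[CH:7]=[CH:6]/[CH2:5][O:2][CH:3]=[CH2:4]>>C[Si](C)(C)O[C@H:7]([CH2:4][CH:3]=[O:2])[CH:6]=[CH2:5]`.

The step drawn here, read from left to right, is a Claisen-type [3,3]-sigmatropic rearrangement of an allyl vinyl or allyl aryl ether, sulfide or amine.

Which bonds change? C4-C7 forms and O2-C5 breaks. C3-O2 rises to a double bond and C5-C6 gains double-bond character, while C4-C3 and C6-C7 each drop to a single bond. At the transition state the reacting atoms form a ring of six atoms, in the shape of a boat.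

What could be foreseen from the structures? The forecaster reasoned that the silyloxy group on C7 would give little help and might slightly raise the barrier. The forecaster expected the boat to lie above the chair with less favourable overlap. The forecaster argued that a carbonyl in place of a carbon-carbon pi bond should make the step clearly downhill. It expected the drop to be somewhat smaller than for a simple allyl vinyl ether because the silyl enol ether of the reactant should be stabilized.

How high is the climb? Barriers are counted from the reactant at its lowest located minimum; unless something else is named they are given in electronic energy, in the gas phase, at ωB97M-V/def2-TZVP//B3LYP-D3(BJ)/def2-SVP. The calculation gives a 34.9 kcal/mol barrier in electronic energy above the reactant at its lowest located minimum at ωB97M-V/def2-TZVP//B3LYP-D3(BJ)/def2-SVP in the gas phase. The blind forecast of 33.0 kcal/mol for the barrier in electronic energy above the reactant at its lowest located minimum at ωB97M-V/def2-TZVP//B3LYP-D3(BJ)/def2-SVP in the gas phase was 1.9 kcal/mol too low, which counts as a hit.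

What does the kind of energy do to that figure? Zero-point energy comes in with a 33.0 kcal/mol barrier in electronic energy with zero-point energy above the reactant at its lowest located minimum at ωB97M-V/def2-TZVP//B3LYP-D3(BJ)/def2-SVP in the gas phase. The enthalpy scale shows a 32.7 kcal/mol barrier in enthalpy above the reactant at its lowest located minimum at ωB97M-V/def2-TZVP//B3LYP-D3(BJ)/def2-SVP in the gas phase. Harmonic free energy brings a 34.6 kcal/mol barrier in free energy (harmonic, 1 atm) above the reactant at its lowest located minimum at ωB97M-V/def2-TZVP//B3LYP-D3(BJ)/def2-SVP in the gas phase, and the change of standard state leaves a 34.6 kcal/mol barrier in free energy (harmonic, 1 M) above the reactant at its lowest located minimum at ωB97M-V/def2-TZVP//B3LYP-D3(BJ)/def2-SVP in the gas phase.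

The treatment of low modes after Grimme places the entropy of each vibration between that of a harmonic oscillator and that of a free rotor, closer to the rotor the softer the vibration, while zero-point energy and enthalpy stay harmonic. With it come a 33.9 kcal/mol barrier in free energy (low modes after Grimme, 1 atm) above the reactant at its lowest located minimum at ωB97M-V/def2-TZVP//B3LYP-D3(BJ)/def2-SVP in the gas phase and a 33.9 kcal/mol barrier in free energy (low modes after Grimme, 1 M) above the reactant at its lowest located minimum at ωB97M-V/def2-TZVP//B3LYP-D3(BJ)/def2-SVP in the gas phase.

What do other levels say on the same geometries? The barrier in electronic energy above the reactant at its lowest located minimum in the gas phase, always with the saddle point and the minima on both sides as optimised at B3LYP-D3(BJ)/def2-SVP, comes to 28.6 kcal/mol at B3LYP-D3(BJ)/def2-SVP, 30.8 kcal/mol at PBE0-D3(BJ)/def2-TZVP, 33.2 kcal/mol at ωB97X-D/6-311+G(d,p), 34.3 kcal/mol at ωB97X-D/def2-TZVP and 34.9 kcal/mol at ωB97M-V/def2-TZVP. Set against the level of the geometry, in electronic energy in the gas phase, the change from B3LYP-D3(BJ)/def2-SVP to PBE0-D3(BJ)/def2-TZVP//B3LYP-D3(BJ)/def2-SVP raises the barrier, counted from the reactant at its lowest located minimum, by 2.2 kcal/mol. In electronic energy in the gas phase, the change from B3LYP-D3(BJ)/def2-SVP to ωB97X-D/6-311+G(d,p)//B3LYP-D3(BJ)/def2-SVP raises the barrier, counted from the reactant at its lowest located minimum, by 4.7 kcal/mol, and in electronic energy in the gas phase, the change from B3LYP-D3(BJ)/def2-SVP to ωB97X-D/def2-TZVP//B3LYP-D3(BJ)/def2-SVP raises the barrier, counted from the reactant at its lowest located minimum, by 5.8 kcal/mol.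

Last comes the surrounding medium. Going from the gas phase to a conductor-like polarizable continuum model of toluene at B3LYP-D3(BJ)/def2-SVP, in electronic energy, lowers the barrier, counted from the reactant at its lowest located minimum, by 1.3 kcal/mol, and going from the gas phase to the SMD (solvation model based on density) continuum model of toluene at B3LYP-D3(BJ)/def2-SVP, in electronic energy, lowers the barrier, counted from the reactant at its lowest located minimum, by 1.4 kcal/mol. Going from the gas phase to a conductor-like polarizable continuum model of acetonitrile at B3LYP-D3(BJ)/def2-SVP, in electronic energy, lowers the barrier, counted from the reactant at its lowest located minimum, by 2.5 kcal/mol, and going from the gas phase to the SMD (solvation model based on density) continuum model of acetonitrile at B3LYP-D3(BJ)/def2-SVP, in electronic energy, lowers the barrier, counted from the reactant at its lowest located minimum, by 2.3 kcal/mol.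

Where does the step lead? The path closes with a reaction energy in electronic energy between the minima at the two ends of the path at ωB97M-V/def2-TZVP//B3LYP-D3(BJ)/def2-SVP in the gas phase that comes to -14.4 kcal/mol. The geometry's own level yields a reaction energy in electronic energy between the minima at the two ends of the path at B3LYP-D3(BJ)/def2-SVP in the gas phase that comes to -12.3 kcal/mol. The two sides show a reaction energy in electronic energy between the separate, relaxed molecules of the two sides at ωB97M-V/def2-TZVP//B3LYP-D3(BJ)/def2-SVP in the gas phase that comes to -16.9 kcal/mol. The blind forecast of -17.0 kcal/mol for the reaction energy in electronic energy between the separate, relaxed molecules of the two sides at ωB97M-V/def2-TZVP//B3LYP-D3(BJ)/def2-SVP in the gas phase was 0.1 kcal/mol too low, which counts as a hit.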